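`O=[S@:4]1[CH2:1][CH:9]=[CH:3][C@@H:6](C2CC2)[O:7]1`

The ring in which the bonds change has six members, S4, C1, C9, C3, C6 and O7, and it stands closed in the molecule on the left of this reaction: `O=[S@:4]1[CH2:1][CH:9]=[CH:3][C@@H:6](C2CC2)[O:7]1>>O=[S:4]=[O:7].C1CC1/[CH:6]=[CH:3]\[CH:9]=[CH2:1]`.

The step drawn here, read from left to right, is a retro-hetero-Diels-Alder loss of sulfur dioxide from a sultine to a diene.

What is the reactant? It is `O=[S@:4]1[CH2:1][CH:9]=[CH:3][C@@H:6](C2CC2)[O:7]1`, a six-membered ring with one sulfur and one oxygen in it. S4 is bonded to C1 and to O7 and carries a further oxygen outside the ring through a sulfur-oxygen double bond. C1 is a methylene carbon. C9 and C3 share the ring's carbon-carbon double bond. C6 links C3 to O7.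

What sits on the reacting atoms? C6 carries a cyclopropyl group and one hydrogen, and it is the one substituted carbon of the ring. C9 and C3 carry one hydrogen each, and C1 carries two. C3, the neighbour of C6, is an alkene carbon, so the cyclopropyl group stands one atom from the double bond. S4 and C6 are both drawn as stereocentres.

Which bonds break? Two bonds break: C1-S4, between the methylene carbon and sulfur, and C6-O7, between the substituted carbon and oxygen. Both are ring bonds. The ring opens at these two places, with S4 and O7 leaving as one fragment and the four carbons C1, C9, C3 and C6 staying as the other.

What becomes of the sulfur fragment? O7-S4 rises to a double bond. With the oxygen that S4 already carries, this gives sulfur dioxide, `O=S=O`.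

What becomes of the carbon fragment? C9-C3 drops to a single bond. C1-C9 rises to a double bond, and C3-C6 rises to a double bond. The result is the diene `[CH2:1]=[CH:9]/[CH:3]=[CH:6]\C1CC1`, with C1 as its methylene end and C6 as the end that carries the cyclopropyl group. Across C3-C6, the cyclopropyl group and C9 are drawn cis.

At B3LYP-D3(BJ)/def2-SVP in the gas phase: electronic energies, counted from the minimum at the reactant end of the path; a bond's progress is the share made of its change in Wiberg bond order between the path's two ends. 21.4 kcal/mol up to the saddle point, +8.4 kcal/mol from end to end of the path. The saddle point in numbers: C1-S4 2.25 Å (bond order 0.45) and C6-O7 2.00 Å (bond order 0.37).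

On the mean the two breaking bonds have come 55% of their way at the saddle point; the 276 steps of its class computed alike show a median of 55%, eight of ten between 53% and 57%: this step lies inside that span. These steps split at their median reaction energy, +7.3 kcal/mol: the less uphill half has its saddle points at a median of 54%, the other half at 56%: in this class the bonds have come less far at the saddle points of the less uphill steps; this step is of the more uphill half. From class to class: of the 167 classes computed alike, the third whose median reaction energies are the most downhill (-107.9 kcal/mol to -35.0 kcal/mol) has its classes' saddle points at a median of 26%, the middle third 39%, the third at the uphill end (-7.8 kcal/mol to +38.4 kcal/mol) 51%; this step's class, at +7.3 kcal/mol, is of the last third; for related steps textbooks know this direction, the more downhill the earlier the saddle point, as the Hammond postulate. Within 2 points of the median of this step's class: there lie eight of ten or more of its steps, and so much a next step of the class has to allow for; less far the less uphill that next step is.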